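Look at the bonds this step has to change, class: `C[C:5]1=[CH:1][C:3](=O)[C@:4]1(C)C1OCCO1>>C/[C:5]([CH:1]=[C:3]=O)=[C:4](\C)C1OCCO1`. C3-C4 breaks, and that is the one sigma bond lost. C3-C1 rises to a double bond, C5-C4 rises to a double bond, and C1-C5 drops to a single bond. Can you see what that does to the skeleton? The four-membered carbon ring of the reactant is gone in the product, while the five-membered ring with its two oxygens stays as drawn on both sides. C3 keeps its oxygen, and each of C5 and C4 keeps its methyl group.

As drawn, from left to right, this step is an electrocyclic ring opening of a cyclobutenone to a vinylketene.

How high is the saddle point between these two structures? And when you quote the barrier, which number do you mean? You need a convention before any energy. Barriers are counted from the reactant at its lowest located minimum; unless something else is named they are given in electronic energy, in the gas phase, at ωB97M-V/def2-TZVP//B3LYP-D3(BJ)/def2-SVP.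

Start with the bare electronic energy: the calculation gives a 32.5 kcal/mol barrier in electronic energy above the reactant at its lowest located minimum at ωB97M-V/def2-TZVP//B3LYP-D3(BJ)/def2-SVP in the gas phase. Now walk through the other kinds of energy, one at a time.

Zero-point energy is the vibrational energy that a molecule retains even in its lowest quantum state. With that term in place, you have a 30.7 kcal/mol barrier in electronic energy with zero-point energy above the reactant at its lowest located minimum at ωB97M-V/def2-TZVP//B3LYP-D3(BJ)/def2-SVP in the gas phase.

What about enthalpy? Here you meet a 30.8 kcal/mol barrier in enthalpy above the reactant at its lowest located minimum at ωB97M-V/def2-TZVP//B3LYP-D3(BJ)/def2-SVP in the gas phase.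

And free energy? The harmonic treatment brings a 30.2 kcal/mol barrier in free energy (harmonic, 1 atm) above the reactant at its lowest located minimum at ωB97M-V/def2-TZVP//B3LYP-D3(BJ)/def2-SVP in the gas phase. Handle the low modes differently and you arrive at a 30.4 kcal/mol barrier in free energy (low modes after Grimme, 1 atm) above the reactant at its lowest located minimum at ωB97M-V/def2-TZVP//B3LYP-D3(BJ)/def2-SVP in the gas phase.

Next, the standard state. Harmonic modes now give a 30.2 kcal/mol barrier in free energy (harmonic, 1 M) above the reactant at its lowest located minimum at ωB97M-V/def2-TZVP//B3LYP-D3(BJ)/def2-SVP in the gas phase. With the low modes treated as before, you read a 30.4 kcal/mol barrier in free energy (low modes after Grimme, 1 M) above the reactant at its lowest located minimum at ωB97M-V/def2-TZVP//B3LYP-D3(BJ)/def2-SVP in the gas phase.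

From where is all of this counted? Each of those figures uses the zero you met at the outset. Follow the path down from the saddle point, though, and it ends on a minimum that serves as a second starting point. From there you count a 32.6 kcal/mol barrier in electronic energy above the minimum at the reactant end of the path at ωB97M-V/def2-TZVP//B3LYP-D3(BJ)/def2-SVP in the gas phase.

Where does the step lead?

The opening has a reaction energy of 6.1 kcal/mol in electronic energy between the minima at the two ends of the path at ωB97M-V/def2-TZVP//B3LYP-D3(BJ)/def2-SVP in the gas phase.

The step shows a reaction energy of 3.3 kcal/mol in electronic energy between the minima at the two ends of the path at B3LYP-D3(BJ)/def2-SVP in the gas phase.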